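`COC[CH2:4][S:9][S@:3](C)=[O:8]`

H4-O8 has to be made, and H4-C4 and S9-S3 have to be broken, in `COC[CH2:4][S:9][S@:3](C)=[O:8]>>COC[CH:4]=[S:9].C[S:3][OH:8]`. The step drawn here, read from left to right, is a syn elimination of a thiosulfinate over five centres, giving a thiocarbonyl compound and a sulfenic acid. Left side, one molecule: `COC[CH2:4][S:9][S@:3](C)=[O:8]`, a chain with a methoxy group on the carbon next to C4. C4 holds H4, a second hydrogen and S9. S9 is joined to S3, and S3 is a stereocentre as drawn, carrying a methyl group and a double bond to O8. Right side, two molecules. `COC[CH:4]=[S:9]` is the thiocarbonyl compound: C4-S9 rises to a double bond, C4 is left with one hydrogen, and C4 is the only neighbour of S9. `C[S:3][OH:8]` is the sulfenic acid: H4 passes from C4 to O8, and S3-O8 drops to a single bond. S3 ends up with two neighbours, the methyl carbon and O8, and its stereocentre is gone. O8 ends up bonded to S3 and the former H4. The energies are electronic, in the gas phase; each reaction energy is taken between the separate, relaxed molecules of the two sides; the two levels differ in how the energy is computed, not in the structures: the geometries are those of B3LYP-D3(BJ)/def2-SVP. The reaction energy of this step is 21.8 kcal/mol at B3LYP-D3(BJ)/def2-SVP, 26.8 kcal/mol at B3LYP-D3(BJ)/def2-TZVP: a shift of +5.0 kcal/mol. Among the 96 steps counted for this class, the median shift is +7.0 kcal/mol, with eight of ten between +5.5 kcal/mol and +8.2 kcal/mol; among those counted, this step lies under that span. For a further step in this class, add 7.0 kcal/mol to the value at B3LYP-D3(BJ)/def2-SVP, and the result estimates that step's reaction energy at B3LYP-D3(BJ)/def2-TZVP, usually to within 1.5 kcal/mol, as far as that span reaches from the median; the margin is on the shift between the two levels alone, not on how accurate either level is. On this step: 21.8 kcal/mol plus 7.0 kcal/mol gives 28.8 kcal/mol; the calculation at B3LYP-D3(BJ)/def2-TZVP has 26.8 kcal/mol, a gap of 2.0 kcal/mol, outside the margin; without the median shift the two values lie 5.0 kcal/mol apart.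

How often such an estimate holds was counted on some computed cases of the class; for further cases it may hold less often.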